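In the reactant `C/[CH:2]=[CH:4]/[CH2:11][O:1][c:6]1cc[c:9]([N+](=O)[O-])[cH:8][cH:5]1` the ether oxygen O1 joins the ring carbon C6 to the methylene carbon C11 of a butenyl chain. C11 is bonded to C4, and C4 is double-bonded to C2, which bears a methyl group. C5 is the ring carbon next to C6 and carries a hydrogen. The nitro group sits on C9, opposite C6 in the six-membered ring. In the step, C5-C2 forms and O1-C11 breaks. C6-O1 rises to a double bond and C11-C4 rises to a double bond, while C4-C2 drops to a single bond. The product `C[C@H:2]([CH:4]=[CH2:11])[C@@H:5]1[C:6](=[O:1])C=C[C:9]([N+](=O)[O-])=[CH:8]1` is a cyclohexadienone with two new stereocentres, C2 and C5. Six of the labelled atoms make up the ring of the transition state, whose shape is a boat.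

The forecaster reasoned that bond formation at the methyl-bearing carbon should be somewhat harder than at an unsubstituted end. It thought that the nitro group would dampen the nucleophilic character of C5 and would add slightly to the barrier. The boat was expected to cost a moderate penalty over a chair. For the reaction energy, the forecaster argued that the loss of the benzene ring should be offset by a strong carbonyl and a new carbon-carbon bond. It expected the conjugated nitro-dienone to tip the balance slightly to the product side.

For the energies that come next, the level is ωB97M-V/def2-TZVP//B3LYP-D3(BJ)/def2-SVP in the gas phase and the energies are given in electronic energy, unless something else is named; a barrier is counted from the reactant at its lowest located minimum. The saddle point stands at a 43.3 kcal/mol barrier in electronic energy above the reactant at its lowest located minimum at ωB97M-V/def2-TZVP//B3LYP-D3(BJ)/def2-SVP in the gas phase. On this height, the blind forecast of 37.0 kcal/mol for the barrier in electronic energy above the reactant at its lowest located minimum at ωB97M-V/def2-TZVP//B3LYP-D3(BJ)/def2-SVP in the gas phase was 6.3 kcal/mol too low. The two sides are separated by a reaction energy in electronic energy between the separate, relaxed molecules of the two sides at ωB97M-V/def2-TZVP//B3LYP-D3(BJ)/def2-SVP in the gas phase that comes to 13.7 kcal/mol. The blind forecast of -1.0 kcal/mol for the reaction energy in electronic energy between the separate, relaxed molecules of the two sides at ωB97M-V/def2-TZVP//B3LYP-D3(BJ)/def2-SVP in the gas phase was 14.7 kcal/mol too low.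

The same saddle point can be quoted in other kinds of energy. With the vibrational ground level included, going from electronic energy to electronic energy with zero-point energy at B3LYP-D3(BJ)/def2-SVP in the gas phase lowers the barrier, counted from the reactant at its lowest located minimum, by 2.1 kcal/mol. Thermal terms come next: going from electronic energy to enthalpy at B3LYP-D3(BJ)/def2-SVP in the gas phase lowers the barrier, counted from the reactant at its lowest located minimum, by 2.2 kcal/mol. The harmonic treatment then yields a 42.0 kcal/mol barrier in free energy (harmonic, 1 atm) above the reactant at its lowest located minimum at ωB97M-V/def2-TZVP//B3LYP-D3(BJ)/def2-SVP in the gas phase. In the treatment of low modes after Grimme, the entropy of each vibration lies between that of a harmonic oscillator and that of a free rotor, closer to the rotor the softer the vibration, while zero-point energy and enthalpy stay harmonic. Treated in this way, the step has a 41.7 kcal/mol barrier in free energy (low modes after Grimme, 1 atm) above the reactant at its lowest located minimum at ωB97M-V/def2-TZVP//B3LYP-D3(BJ)/def2-SVP in the gas phase. Changing the standard state leaves a 41.7 kcal/mol barrier in free energy (low modes after Grimme, 1 M) above the reactant at its lowest located minimum at ωB97M-V/def2-TZVP//B3LYP-D3(BJ)/def2-SVP in the gas phase.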